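Notes to self on this step: `c1(F)ccc(cc1)/[C:8](C)=[NH+:2]/c1ncc(s1)Cc1cc(OC)cc(C(F)(F)F)c1.c1[cH:4][c:3](C)[nH:6]c1.c1(OP(=O)(Oc2ccccc2)[O-])ccccc1>>c1([C@@:8]([C@H:4]2[C:3](C)=[NH+:6]C=C2)(C)[NH:2]c2ncc(s2)Cc2cc(C(F)(F)F)cc(c2)OC)ccc(F)cc1.c1c(OP([O-])(Oc2ccccc2)=O)cccc1`

The forecaster thought of the substrate and the diphenyl phosphate as an ion pair under attack from the neutral pyrrole. It reasoned that several features would raise the barrier. The methyl and aryl groups on C8 should make that carbon a harder target. The para-fluorophenyl ring should make C8 a weaker electrophile, while the thiazolyl group on N2 should partly offset this. Attack at C4 was thought to be less favourable than attack at the free alpha position. The forecaster argued that the pyrrole ring would give up its aromatic character. The phosphate should bind the compact iminium charge strongly, and the forecaster expected that charge to shift onto the pyrrole ring while the ion pair reorganised. The forecaster reasoned that bound partners would lose little entropy, so the free energy barrier should stay close to the electronic one. It guessed a single figure for the barrier on those grounds. The loss of aromatic character should make the transition state somewhat late, and the forecaster guessed a C8-C4 length to go with that.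

Now the drawing itself. In the reactants N2 carries the positive charge and is double-bonded to C8, which bears a methyl group and a para-fluorophenyl ring. The pyrrole is a five-membered ring with the methyl group on C3, and C3 is bonded to both C4 and N6. In the product N6 carries the positive charge. As drawn, C8-C4 forms, N2-C8 drops to a single bond, C4-C3 turns into a single bond and C3-N6 rises to a double bond. The diphenyl phosphate stands unchanged on both sides.

In kind, the step is an addition of an indole or pyrrole to an iminium ion, with a phosphate beside both.

For the energies, values are gas-phase free energy (low modes after Grimme, at 298 K and 1 atm), measured from the starting minimum, unless noted; in that minimum the molecules form one complex.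

A neural network potential named OrbMol v2 produced the structures and energies.

This step has a barrier that comes to 22.9 kcal/mol. The blind guess of 17.0 kcal/mol for the barrier lay 5.9 kcal/mol too low. Next comes a 15.9 kcal/mol reaction energy between the two end minima, the products lying together as an ion pair. The path started from one starting conformer.

On to the bonds, where bond orders are Wiberg's, computed with GFN2-xTB. The calculation returns C8-C4 with a bond order of 0.41 in the transition structure and N2-C8 with a bond order of 1.23. In the pyrrole ring there are C4-C3 with a bond order of 1.23 and C3-N6 with a bond order of 1.42. The new bond itself shows C8-C4 of length 1.59 Å at the path's end and a C8-C4 distance of 2.05 Å at the saddle point. The forecast of 2.10 Å for C8-C4 turned out 0.05 Å too long. The potential was fitted to ωB97M-V/def2-TZVPD. The energy of the saddle point was raised by four tenths of a kcal/mol, to agree with DFT on related steps.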